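Let us draw the methoxy case on the board: `C[N-:1][N+:8]#[C:3]c1ccc(F)cc1.CO[C:4]#[C:2]C>>CO[c:4]1[c:3](-c2ccc(F)cc2)[n:8][n:1](C)[c:2]1C`. On the left stands the dipole `C[N-:1][N+:8]#[C:3]c1ccc(F)cc1`, with a methyl group on N1 and a fluorophenyl ring on C3. N1 carries the formal negative charge, N8 carries the formal positive one, and N8 sits between N1 and C3. Its partner is the alkyne `C[C:2]#[C:4]OC`, which has a methyl group on C2 and the methoxy group on C4. Two bonds form, C3-C4 and N1-C2. The product `COc1c(-c2ccc(F)cc2)nn(C)c1C` is a ring of five atoms with both nitrogens in it.

Now we make one change. We take the methoxy group off C4 and put a trifluoromethyl group in its place: `C[N-:1][N+:8]#[C:3]c1ccc(F)cc1.C[C:2]#[C:4]C(F)(F)F>>C[n:1]1[n:8][c:3](-c2ccc(F)cc2)[c:4](C(F)(F)F)[c:2]1C`. Everything else on the board stays as it was. The group we changed sits directly on C4, an atom that gains a bond.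

What should this swap do? From the structures alone one would expect the filled orbital of the dipole to seek the empty orbital of the triple bond. The forecaster reasoned that the trifluoromethyl group would pull that empty orbital down and would strengthen this interaction. The methoxy group should raise that orbital and should weaken the match. The forecaster concluded that the trifluoromethyl member would have the lower barrier. It also guessed a figure for the gap between the two barriers, since the reaction should already be facile in both members.

The setting, unless another is named: electronic energy, ωB97M-V/def2-TZVP//B3LYP-D3(BJ)/def2-SVP, the gas phase, with a barrier measured from the separated molecules. Concerning the order of the two members, the blind forecast that the trifluoromethyl member would have the lower barrier holds: the barrier in electronic energy above the separated molecules at ωB97M-V/def2-TZVP//B3LYP-D3(BJ)/def2-SVP in the gas phase for the methoxy member, 7.8 kcal/mol, is higher than that for the trifluoromethyl member, 3.1 kcal/mol. The blind forecast of 3.0 kcal/mol for the gap by which the trifluoromethyl member would lie below the other, both barriers taken in electronic energy above the separated molecules at ωB97M-V/def2-TZVP//B3LYP-D3(BJ)/def2-SVP in the gas phase, came out 1.7 kcal/mol too small, which counts as a hit. In the calculation, the barrier in electronic energy above the separated molecules at ωB97M-V/def2-TZVP//B3LYP-D3(BJ)/def2-SVP in the gas phase of the methoxy member lies 4.7 kcal/mol above that of the trifluoromethyl member. One more pair of barriers belongs on the board: the barrier in electronic energy above the separated molecules at B3LYP-D3(BJ)/def2-SVP in the gas phase for the methoxy member, 4.1 kcal/mol, is higher than that for the trifluoromethyl member, -0.7 kcal/mol.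

We turn to the transition state of each member. The change sits on C4. The bond to ask about next is C3-C4. C3-C4 at the transition state of the trifluoromethyl member, 2.41 Å, is longer than that bond at the transition state of the methoxy member, 2.33 Å. The other forming bond is N1-C2, at the carbon that keeps its methyl group in both members. N1-C2 at the transition state of the trifluoromethyl member, 2.39 Å, is shorter than that bond at the transition state of the methoxy member, 2.53 Å.

We need one more convention on the board: bond orders are Wiberg bond orders in the IAO basis, at B3LYP-D3(BJ)/def2-SVP. How far have the forming bonds come? The mean share of their change in bond order that the two forming bonds have made at the transition state of the trifluoromethyl member, 14%, and that at the transition state of the methoxy member, 15%, are about the same, and the transition state is early in both members. How evenly do the two share the change? The synchronicity at the transition state of the methoxy member, 0.87, is smaller than that at the transition state of the trifluoromethyl member, 1.00. Within the trifluoromethyl member, N1-C2 and C3-C4 are about equally far along at the transition state of the trifluoromethyl member.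

Where does the step end? The reaction energy in electronic energy between the separate, relaxed molecules of the two sides at ωB97M-V/def2-TZVP//B3LYP-D3(BJ)/def2-SVP in the gas phase for the trifluoromethyl member, -117.3 kcal/mol, and that for the methoxy member, -118.2 kcal/mol, are about the same.

Which distance at the transition state goes with the barrier in this pair?

In this pair the lower barrier in electronic energy above the separated molecules at ωB97M-V/def2-TZVP//B3LYP-D3(BJ)/def2-SVP in the gas phase goes with the longer C3-C4 distance at the transition state.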